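`CC(=O)OC[N+:2]([BH-:9](C)C)=[CH2:6]`

What does replacing the acetoxymethyl group on N2 of `[CH2:6]=[N+:2](COC(C)=O)[BH-:9](C)C` by the 2-methoxyphenyl group of `[CH2:6]=[N+:2]([BH-:9](C)C)c1ccccc1OC` do to the transfer of H9 from B9 to C6?

H9-C6 has to form and B9-H9 has to break, in the same step, as `CC(=O)OC[N+:2]([BH-:9](C)C)=[CH2:6]>>CC(=O)OC[N:2]([B:9](C)C)[CH3:6]` draws it for the acetoxymethyl member and `COc1ccccc1[N+:2]([BH-:9](C)C)=[CH2:6]>>COc1ccccc1[N:2]([B:9](C)C)[CH3:6]` for the 2-methoxyphenyl member. Both reactants carry a formal positive charge on N2 and a formal negative charge on B9. C6 is a methylene end doubly bonded to N2, and B9 holds two methyl groups beside H9.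

The group that varies is bonded to N2, and N2 is bonded to C6 and to B9, the two atoms between which H9 passes. In the acetoxymethyl member a methylene carbon links N2 to the ester oxygen. In the 2-methoxyphenyl member a ring carbon is bonded to N2 directly, with the methoxy group on the neighbouring ring carbon. The atoms of the varied group take no part in the drawn bond changes.

These questions are open. How high is the barrier in each member? What do H9-C6 and B9-H9 look like at each transition state? Where does each step end?

The level here is ωB97M-V/def2-TZVP//B3LYP-D3(BJ)/def2-SVP in the gas phase and the kind of energy electronic energy, save where another is named; a barrier is measured from the reactant at its lowest located minimum. On the barrier, from the acetoxymethyl member to the 2-methoxyphenyl member the barrier in electronic energy above the reactant at its lowest located minimum at ωB97M-V/def2-TZVP//B3LYP-D3(BJ)/def2-SVP in the gas phase goes up by 2.5 kcal/mol, from 24.2 kcal/mol to 26.7 kcal/mol.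

Next come the transition states. C6 receives H9 and stands directly on N2. H9-C6 is the bond to look at, and then B9-H9, on the atom that gives H9 up. Bond orders are Wiberg bond orders in the IAO basis, at B3LYP-D3(BJ)/def2-SVP. Set side by side, the two members are about the same in the H9-C6 distance, the B9-H9 distance and the mean share of their change in bond order that the two forming and breaking bonds have made, all at the transition state. As for the place of the saddle point on the path, the transition state is early in both members. How evenly do the two bonds change? The calculation has a synchronicity of 0.75 at the transition state of the acetoxymethyl member, against a synchronicity of 0.70 at the transition state of the 2-methoxyphenyl member.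

The products are `C[B:9](C)[N:2]([CH3:6])COC(C)=O` and `COc1ccccc1[N:2]([CH3:6])[B:9](C)C`. In each of them C6-N2 drops to a single bond, C6 and H9 belong to a new methyl group on N2, and B9 is left with three neighbours: N2 and its two methyl groups. Now the end of the step. The reaction energy in electronic energy between the reactant and the product, each at its lowest located minimum at ωB97M-V/def2-TZVP//B3LYP-D3(BJ)/def2-SVP in the gas phase for the 2-methoxyphenyl member, -38.3 kcal/mol, is higher than that for the acetoxymethyl member, -39.5 kcal/mol.

The barriers come back once more, and the barrier in electronic energy above the reactant at its lowest located minimum at B3LYP-D3(BJ)/def2-SVP in the gas phase for the acetoxymethyl member, 25.4 kcal/mol, and that for the 2-methoxyphenyl member, 25.8 kcal/mol, are about the same.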